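Which way round does this boron-bearing alkyne add to this vinyl-substituted nitrile oxide, and how high is the barrier each way?

Let us begin with what the drawings show. The first molecule is `C=C[C:1]#[N+:6][O-:7]`. C1 carries the vinyl group and is triple-bonded to N6, and N6 is joined to O7, with a formal positive charge on N6 and a formal negative charge on O7. The second molecule is `COB(OC)[C:5]#[CH:8]`. C5 carries the boron atom with its two methoxy groups, and C8 carries the hydrogen. C5 is therefore the substituted carbon of the alkyne.

C1 and O7 are the two ends that must each find a carbon of the triple bond, and there are two ways to pair them. The first path is the one with the substituted carbon at oxygen: `C=C[C:1]#[N+:6][O-:7].COB(OC)[C:5]#[CH:8]>>C=C[c:1]1[n:6][o:7][c:5](B(OC)OC)[cH:8]1`. Here C1-C8 forms and O7-C5 forms. In its product the boron group stands on the ring carbon bonded to O7, and the hydrogen stands on the ring carbon joined to C1. The second path is the one with the substituted carbon at carbon: `C=C[C:1]#[N+:6][O-:7].COB(OC)[C:5]#[CH:8]>>C=C[c:1]1[n:6][o:7][cH:8][c:5]1B(OC)OC`. Here C1-C5 forms and O7-C8 forms. In its product the boron group stands on the ring carbon joined to C1, and the hydrogen stands on the ring carbon bonded to O7. Each product is a five-membered ring, and the vinyl group stays on C1 in both.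

Here it helps to see what one would expect from the structures. The forecaster reasoned that C1 would be the electrophilic end of the dipole and that O7 would be the nucleophilic end. The forecaster thought that the empty orbital on boron would accept density from the triple bond, and that C8 would be left electron-poor while C5 would keep the larger share of the occupied pi density. The forecaster reasoned that C5 could then donate that density into C1. The forecaster mistakenly thought that the empty boron orbital should also steady a partial positive charge at C5 if the carbon-carbon bond formed ahead of the carbon-oxygen bond; in fact an empty orbital steadies an adjacent negative charge, and donation from C5 would leave the positive charge on C8. The forecaster argued that the other orientation would put the nucleophilic oxygen onto a carbon that would already be electron-rich. The forecaster expected that the substituted carbon at carbon path would have the lower barrier.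

Now for the energies. What follows is electronic energy at ωB97M-V/def2-TZVP on geometries from B3LYP-D3(BJ)/def2-SVP in the gas phase, with each barrier counted from the separated molecules, wherever nothing else is named. The blind forecast that the substituted carbon at carbon path would have the lower barrier does not hold: the barrier in electronic energy above the separated molecules at ωB97M-V/def2-TZVP//B3LYP-D3(BJ)/def2-SVP in the gas phase on the substituted carbon at carbon path, 12.8 kcal/mol, and that on the substituted carbon at oxygen path, 12.3 kcal/mol, are about the same.

Next, let us follow each path to its saddle point. By bond order is meant the Wiberg bond order in the IAO basis, by charge the IAO charge, at B3LYP-D3(BJ)/def2-SVP. At both transition states the reacting atoms form a ring of five atoms. The calculation finds lengths of 2.15 Å for C1-C8 and 2.53 Å for O7-C5 at the transition state of the substituted carbon at oxygen path. The rival saddle point shows lengths of 2.26 Å for C1-C5 and 2.22 Å for O7-C8 at the transition state of the substituted carbon at carbon path. At the transition state of the substituted carbon at carbon path, C1-C5 and O7-C8 are about equally far along. As for the place on the path, the transition state is early in both paths.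

Charge is the next question. The two paths are about the same in the charge on C1 and the charge on O7, all at the transition state. The alkyne carbons remain to be looked at. One saddle point carries a charge of -0.21 e on C8 at the transition state of the substituted carbon at oxygen path and a charge of -0.11 e on C5. The other carries a charge of -0.20 e on C5 at the transition state of the substituted carbon at carbon path and a charge of -0.14 e on C8.

Now set the two barriers side by side. The barrier in electronic energy above the separated molecules at ωB97M-V/def2-TZVP//B3LYP-D3(BJ)/def2-SVP in the gas phase of the substituted carbon at oxygen path and that of the substituted carbon at carbon path lie 0.5 kcal/mol apart, which counts as about the same. The substituted carbon at oxygen path and the substituted carbon at carbon path lie too close to name a winner.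

The two products can be compared as well. The reaction energy in electronic energy between the separate, relaxed molecules of the two sides at ωB97M-V/def2-TZVP//B3LYP-D3(BJ)/def2-SVP in the gas phase on the substituted carbon at oxygen path, -80.8 kcal/mol, is lower than that on the substituted carbon at carbon path, -79.6 kcal/mol.

One more pair of barriers remains for you to look at. The barrier in electronic energy above the separated molecules at B3LYP-D3(BJ)/def2-SVP in the gas phase on the substituted carbon at carbon path, 8.8 kcal/mol, is higher than that on the substituted carbon at oxygen path, 6.9 kcal/mol.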